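Which bonds are made and broken in the step `COC(=O)O[C:3]1=[CH:10][CH:6]=[C:8](C)[CH2:2][S:7](=O)(=O)[CH2:1]1>>COC(=O)O[C:3](/[CH:10]=[CH:6]\[C:8](C)=[CH2:2])=[CH2:1].O=[S:7]=O`, and how high is its barrier?

Two bonds have to be broken, C2-S7 and C1-S7, and no bond has to be made between atoms that are unbonded in the reactant.

The step drawn here, read from left to right, is a cheletropic loss of sulfur dioxide from a 2,7-dihydrothiepine 1,1-dioxide to a hexa-1,3,5-triene whose middle double bond is cis along the chain.

The reactant `COC(=O)O[C:3]1=[CH:10][CH:6]=[C:8](C)[CH2:2][S:7](=O)(=O)[CH2:1]1` is a seven-membered ring of six carbons and one sulfur. The sulfur, S7, carries two oxo oxygens and stands between the methylene carbons C1 and C2, each of which has two hydrogens. C1 is bonded to C3, and C2 is bonded to C8. The remaining two ring carbons, C10 and C6, carry one hydrogen each and link C3 to C8. The ring holds two double bonds, C3-C10 and C6-C8. C3 bears the oxygen of a methyl carbonate group, and C8 bears a methyl group.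

The two products are the triene `[CH2:2]=[C:8](C)/[CH:6]=[CH:10]\[C:3](=[CH2:1])OC(=O)OC` and sulfur dioxide, `O=[S:7]=O`. The sulfur dioxide consists of S7 and its two oxygens, with no carbon attached. The triene is an open chain of six carbons, C1, C3, C10, C6, C8 and C2, with C1 and C2 as its two methylene ends. In this chain C1-C3 rises to a double bond, C6-C10 rises to a double bond and C2-C8 rises to a double bond. C10-C3 drops to a single bond, and C8-C6 drops to a single bond.

Every structure stays as optimised in the gas phase; a solvent model changes the energy alone; one level serves throughout, B3LYP-D3(BJ)/def2-SVP, and the energies are electronic; as its zero a barrier has the reactant at its lowest located minimum. In the gas phase this step's barrier is 22.5 kcal/mol; in a conductor-like polarizable continuum model of toluene it is 22.8 kcal/mol: the change of medium shifts the barrier by +0.3 kcal/mol. In the class as counted, 137 steps, the median of the shifts is +0.6 kcal/mol, and +0.1 kcal/mol to +0.8 kcal/mol is the span of eight in ten; this step is one of the counted; it lies within that span. If a further step of this class is in question, its barrier in the gas phase plus 0.6 kcal/mol stands for the one in the conductor-like model of toluene, plus or minus 0.5 kcal/mol, the farthest that the span runs from its median; the margin tells how well the one medium's barrier can stand in for the other's, nothing on the continuum model's accuracy; with 0.5 kcal/mol of margin on 0.6 kcal/mol, eight cases of ten share the sign of the shift, while its size runs from +0.1 kcal/mol to +0.8 kcal/mol. Worked through for this step, 22.5 kcal/mol plus 0.6 kcal/mol equals 23.1 kcal/mol; the calculation in the conductor-like model of toluene gives 22.8 kcal/mol, and that leaves 0.3 kcal/mol, inside the margin; the barrier in the gas phase, left as it is, lies just as far from the value computed in the conductor-like model of toluene, 0.3 kcal/mol. B3LYP-D3(BJ)/def2-SVP puts this step's gas-phase barrier too low: on the same geometries ωB97M-V/def2-TZVP gives 39.0 kcal/mol.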